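`O=C[C:2](C=O)=[S+:8][O-:7].C[C:9]#[C:5]Br`

Five atoms make up the ring in which the bonds change, C2, S8, O7, C5 and C9, in the step `O=C[C:2](C=O)=[S+:8][O-:7].C[C:9]#[C:5]Br>>C[C:9]1=[C:5](Br)[O:7][S:8][C:2]1(C=O)C=O`. The step drawn here, read from left to right, is a 1,3-dipolar cycloaddition of a sulfine (a thiocarbonyl oxide) to an alkyne. Partner A is `O=C[C:2](C=O)=[S+:8][O-:7]`, which bears C2, O7 and S8, and partner B is `C[C:9]#[C:5]Br`, which bears C5 and C9.

The drawing settles what has to happen. Two bonds form, C2-C9 and O7-C5. C2-S8, drawn double in partner A, is single in the product, and the triple bond C9-C5 is drawn double there. S8-O7 is drawn single on both sides, with the formal charges of partner A on these two atoms: positive on S8, negative on O7. C2 carries two formyl groups. Of the two alkyne carbons, C5 bears bromine and C9 a methyl group. Two questions stay open at this stage: how far have the bonds come at the transition state, and which partner gives electrons to which?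

Charges are IAO charges and bond orders are Wiberg bond orders in the IAO basis, at B3LYP-D3(BJ)/def2-SVP. The optimised saddle point has 2.37 Å for C2-C9 and 2.02 Å for O7-C5 at the transition state. The path ends with C2-C9 at 1.53 Å at the product end of the path and O7-C5 at 1.34 Å. In terms of electron sharing, the bond order of C2-C9 at the transition state, 0.25, is smaller than that of O7-C5, 0.35. Among the bonds already present, the same structure has a bond order of 1.26 for C2-S8 at the transition state, a bond order of 2.32 for C9-C5 and a bond order of 1.18 for S8-O7. The two forming bonds have made 29% of their change in bond order on average, and the transition state is early. The calculation assigns a synchronicity of 0.91 at the transition state, and the path runs in one stage.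

Which partner gives electrons? Partner B has given up 0.13 e of charge at the transition state. Among the frontier orbitals, the gap from the HOMO of partner B to the LUMO of partner A at B3LYP-D3(BJ)/def2-SVP, 2.5 eV, is smaller than the gap from the HOMO of partner A to the LUMO of partner B at B3LYP-D3(BJ)/def2-SVP, 7.9 eV.

How high is the climb to this structure? The level is ωB97M-V/def2-TZVP//B3LYP-D3(BJ)/def2-SVP in the gas phase, the energies are given in electronic energy and a barrier is counted from the separated molecules, unless something else is named. The calculation gives a 22.3 kcal/mol barrier at ωB97M-V/def2-TZVP//B3LYP-D3(BJ)/def2-SVP in the gas phase, in electronic energy, above the separated molecules.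

What does it cost to bend each partner into shape? The electronic distortion energy of partner A at B3LYP-D3(BJ)/def2-SVP in the gas phase, 10.1 kcal/mol, is smaller than that of partner B, 14.3 kcal/mol. Against this cost stands an electronic interaction energy of -12.6 kcal/mol between the two distorted partners at the transition state at B3LYP-D3(BJ)/def2-SVP in the gas phase.

Where does the step end? It closes with a reaction energy of -52.9 kcal/mol at ωB97M-V/def2-TZVP//B3LYP-D3(BJ)/def2-SVP in the gas phase, in electronic energy, between the separate, relaxed molecules of the two sides.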